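The ring of atoms in which the bonds change can be read from the reaction as drawn: `CO[B:8](OC)[CH2:4]/[CH:9]=[CH:5]/Cl.FC[CH:1]=[O:7]>>CO[B:8](OC)[O:7][C@H:1](CF)[C@@H:5](Cl)[CH:9]=[CH2:4]`. The step drawn here, read from left to right, is an allylboration of an aldehyde. Six atoms make up that ring, in the sequence B8, C4, C9, C5, C1, O7 and back to B8, and at the saddle point they lie in a boat. Two molecules stand on the left. One is `CO[B:8]([CH2:4]/[CH:9]=[CH:5]/Cl)OC`, a dimethyl allylboronate: boron B8 is joined to the methylene carbon C4 of a three-carbon chain, C9 and C5 are the alkene carbons of that chain, and C5 bears chlorine. The other is `[O:7]=[CH:1]CF`, fluoroacetaldehyde, in which C1 is the carbonyl carbon, O7 is the carbonyl oxygen, and C1 bears the fluoromethyl group. One molecule stands on the right: `[CH2:4]=[CH:9][C@H:5](Cl)[C@@H:1](CF)[O:7][B:8](OC)OC`, a borate ester with a terminal vinyl group. Two bonds are new on that side. C5-C1 forms and joins the two carbon skeletons, and B8-O7 forms and places boron on the former carbonyl oxygen. C4-B8 breaks, which leaves C4 as the methylene end of the vinyl group. C5-C9 drops to a single bond, C9-C4 rises to a double bond, and O7-C1 drops to a single bond. C1 and C5 are both stereocentres in the product, each with its configuration as drawn. A reaction energy here is the product side's energy less the reactant side's, taken between the separate, relaxed molecules of the two sides; energies, geometries and harmonic frequencies alike come from B3LYP-D3(BJ)/def2-SVP, gas phase; the class is one in which two molecules become one; 298.15 K, every species an ideal gas at 1 atm. For this step the calculation gives a reaction energy of -49.5 kcal/mol in electronic energy and of -31.9 kcal/mol in free energy: its correction is +17.6 kcal/mol. By itself the entropy term is +13.9 kcal/mol: of two molecules' translation and rotation only one molecule's is left in the product; the remaining +3.7 kcal/mol of the correction comes from zero-point energy and thermal enthalpy. Over 22,021 computed steps of every class in which two molecules become one (up to 28 non-hydrogen atoms), the corrections have their median at +18.1 kcal/mol; +16.1 kcal/mol to +19.7 kcal/mol holds four in five; for a step whose class is not counted, that gives: electronic reaction energy plus 18.1 kcal/mol, margin 2.0 kcal/mol. That count is mostly of cycloadditions, though, and a whole class of any kind can lie outside its margin, often at about 15 kcal/mol. Set apart as this class, 98 counted steps show a median correction of +16.9 kcal/mol, with +15.9 kcal/mol to +18.5 kcal/mol for four in five; this step lies inside that range. For a further step of the class: add 16.9 kcal/mol to its electronic reaction energy to obtain the one in free energy; margin 1.6 kcal/mol, that range's farthest reach from its median; neither margin says how accurate a reaction energy is at this level: each measures the spread of the correction. On this step, by the count of molecules alone, -49.5 kcal/mol plus 18.1 kcal/mol gives -31.4 kcal/mol, 0.5 kcal/mol from the computed -31.9 kcal/mol: inside the count's margin of 2.0 kcal/mol. The class's rule yields -49.5 kcal/mol plus 16.9 kcal/mol, that is -32.6 kcal/mol, and leaves 0.7 kcal/mol to the computed -31.9 kcal/mol: inside the class's margin of 1.6 kcal/mol; the nearer estimate is the coarser one.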